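`c1cc(C[C:1](=[O:9])[CH2:6][SiH3:5])ccn1>>c1cc(C[C:1]([O:9][SiH3:5])=[CH2:6])ccn1`

`COC(=O)CC[C:1](=[O:9])[CH2:6][SiH3:5]>>COC(=O)CC[C:1]([O:9][SiH3:5])=[CH2:6]`

The two reactions drawn here belong to one class: read from left to right, each is a 1,3-shift of a silyl group from carbon to oxygen.

What stays the same in both is the reacting core: a ketone with C1 as its carbonyl carbon and O9 as its oxygen. On one side C1 carries the methylene C6, and C6 bears a silyl group through Si5, a silicon with three hydrogens. In each reaction Si5-O9 forms and Si5-C6 breaks. C1-O9 drops to a single bond, and C6-C1 rises to a double bond. On its other side C1 carries a second methylene in both molecules, and this carbon takes no part in the bond changes. The one thing changed is the group on that second methylene. In the 4-pyridyl member it is a pyridine ring, joined through the ring carbon opposite the nitrogen. In the (methoxycarbonyl)methyl member it is another methylene that ends in a methyl ester. The changed group stands one methylene away from C1, and none of its atoms gains or loses a bond. Each product is a silyl enol ether: O9 holds the silyl group, and C6 is a terminal methylene double-bonded to C1.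

The barriers are given in electronic energy, all of them at B3LYP-D3(BJ)/def2-SVP; the two barriers have the same kind of zero: the reactant at its lowest located minimum; two barriers that lie 1.0 kcal/mol or less apart count as too close to call; the energies in both media rest on the geometries optimised in the gas phase.

The 4-pyridyl member comes to a barrier of 33.2 kcal/mol in the gas phase, the (methoxycarbonyl)methyl member to one of 32.2 kcal/mol; the gap, 1.0 kcal/mol, is too close to call.

In a conductor-like polarizable continuum model of toluene, the 4-pyridyl member has a barrier of 33.6 kcal/mol and the (methoxycarbonyl)methyl member one of 32.1 kcal/mol; the gap is 1.5 kcal/mol, and the lower barrier is the (methoxycarbonyl)methyl member's.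

Between the gas phase and the conductor-like model of toluene the two barriers move by +0.4 kcal/mol (the 4-pyridyl member) and -0.1 kcal/mol (the (methoxycarbonyl)methyl member); the gap, the (methoxycarbonyl)methyl member's barrier less the 4-pyridyl member's, goes from -1.0 kcal/mol to -1.5 kcal/mol: a move of 0.5 kcal/mol.

Over 150 counted pairs, made of 150 reactions of this class, the median size of a barrier's move is 0.4 kcal/mol, that of a gap's move 0.3 kcal/mol; 0.6 kcal/mol or less is the move of eight gaps in ten; of the 98 pairs whose gap is called in the gas phase, the order in the conductor-like model of toluene is the same in 92, the reverse in none and too close to call in 6; this pair is one of those counted.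

Turning to a further pair of the class, carry the gap over from the gas phase to the conductor-like model of toluene unchanged and allow 0.6 kcal/mol, which covers eight cases of ten; a single barrier moves further, though by less than twice as much: 0.4 kcal/mol in the median against 0.3 kcal/mol; what is counted is what the change of medium does to a pair's gap, not the error of the continuum model.

Worked on this pair: a move of 0.5 kcal/mol, within the allowance of 0.6 kcal/mol; the order of the two is too close to call in the gas phase and called in the conductor-like model of toluene, with the (methoxycarbonyl)methyl member the lower.

How often such an estimate holds was counted on some computed cases of the class; for further cases it may hold less often.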